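`Br[c:3]1o[cH:6][cH:5][cH:4]1.O=C1C=C(Cl)C(=O)[CH:2]=[CH:8]1`

We have two bonds to make, C3-C2 and C6-C8, and the drawing marks none to break: `Br[c:3]1o[cH:6][cH:5][cH:4]1.O=C1C=C(Cl)C(=O)[CH:2]=[CH:8]1>>O=C1C=C(Cl)C(=O)[C@H:2]2[C@:3]3(Br)O[C@@H:6]([CH:5]=[CH:4]3)[C@@H:8]12`. In `Br[c:3]1[cH:4][cH:5][cH:6]o1`, C3 carries the bromine, and C6 is the other carbon bonded to the ring oxygen. In `O=C1[CH:8]=[CH:2]C(=O)C(Cl)=C1`, C2 and C8 are neighbours in the six-membered ring, each bonded to a carbonyl carbon, and the chlorine stands on the other carbon-carbon double bond of that ring. As drawn, C2-C8 drops to a single bond, C3-C4 and C5-C6 each drop to a single bond, and C4-C5 rises to a double bond. As drawn, from left to right, this step is a Diels-Alder reaction. The saddle point we discuss is endo, and its reacting atoms form a ring of six atoms.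

What do we mean by the barrier of this one saddle point? How high is it in bare electronic energy, where does it stand in the other kinds of energy, and how far does it move on the same geometries at other levels?

For our convention, the level is ωB97M-V/def2-TZVP//B3LYP-D3(BJ)/def2-SVP in the gas phase, the energies are given in electronic energy and a barrier is counted from the separated molecules, unless something else is named. The calculation gives a barrier of 13.7 kcal/mol above the separated molecules, in electronic energy at ωB97M-V/def2-TZVP//B3LYP-D3(BJ)/def2-SVP in the gas phase. Next on the board comes a barrier of 14.6 kcal/mol above the separated molecules, in electronic energy with zero-point energy at ωB97M-V/def2-TZVP//B3LYP-D3(BJ)/def2-SVP in the gas phase. The enthalpy of activation is the difference in enthalpy between the saddle point and the starting molecules at a given temperature and pressure. We write down a barrier of 14.1 kcal/mol above the separated molecules, in enthalpy at ωB97M-V/def2-TZVP//B3LYP-D3(BJ)/def2-SVP in the gas phase. Beside it goes a barrier of 28.2 kcal/mol above the separated molecules, in free energy (harmonic, 1 atm) at ωB97M-V/def2-TZVP//B3LYP-D3(BJ)/def2-SVP in the gas phase. Treating the low modes differently, we arrive at a barrier of 29.0 kcal/mol above the separated molecules, in free energy (low modes after Grimme, 1 atm) at ωB97M-V/def2-TZVP//B3LYP-D3(BJ)/def2-SVP in the gas phase. Changing the standard state, we have a barrier of 26.4 kcal/mol above the separated molecules, in free energy (harmonic, 1 M) at ωB97M-V/def2-TZVP//B3LYP-D3(BJ)/def2-SVP in the gas phase. With both changes in place, our entry is a barrier of 27.1 kcal/mol above the separated molecules, in free energy (low modes after Grimme, 1 M) at ωB97M-V/def2-TZVP//B3LYP-D3(BJ)/def2-SVP in the gas phase.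

Now we keep the geometries and change the method. On the geometries optimised at B3LYP-D3(BJ)/def2-SVP, the saddle point's and those of the minima on both sides, the barrier in electronic energy above the separated molecules in the gas phase comes to 11.0 kcal/mol at B3LYP-D3(BJ)/def2-SVP, 22.3 kcal/mol at B3LYP/6-31G(d), 6.6 kcal/mol at PBE0-D3(BJ)/def2-SVP, 9.8 kcal/mol at PBE0-D3(BJ)/def2-TZVP and 13.7 kcal/mol at ωB97M-V/def2-TZVP. Taking the shifts one at a time, in electronic energy in the gas phase, the change from B3LYP-D3(BJ)/def2-SVP to B3LYP/6-31G(d)//B3LYP-D3(BJ)/def2-SVP raises the barrier, counted from the separated molecules, by 11.3 kcal/mol. Next, in electronic energy in the gas phase, the change from B3LYP-D3(BJ)/def2-SVP to PBE0-D3(BJ)/def2-SVP//B3LYP-D3(BJ)/def2-SVP lowers the barrier, counted from the separated molecules, by 4.4 kcal/mol. And for the remaining entry, in electronic energy in the gas phase, the change from B3LYP-D3(BJ)/def2-SVP to PBE0-D3(BJ)/def2-TZVP//B3LYP-D3(BJ)/def2-SVP lowers the barrier, counted from the separated molecules, by 1.2 kcal/mol.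

Where does the step lead? The path shows a reaction energy of 1.9 kcal/mol between the minima at the two ends of the path, in electronic energy at B3LYP-D3(BJ)/def2-SVP in the gas phase. The calculation finds a reaction energy of -6.1 kcal/mol between the minima at the two ends of the path, in electronic energy at ωB97M-V/def2-TZVP//B3LYP-D3(BJ)/def2-SVP in the gas phase.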